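Look at the two structures with me, `C=[CH:4]/[C:7](=[CH:1]/O)[NH2:5]` and `C=[CH:4][CH:1](O)[C-:7]=[NH2+:5]`, and ask what somebody without a computer would make of them. The forecaster thought at once of a shift of the vinyl group between two neighbouring carbons. You can read the bonds off the drawings yourself: C7-C4 breaks, C1-C4 forms, and the three reacting atoms C1, C4 and C7 make a ring of three atoms at the transition state.

How high would the barrier be? The forecaster reasoned that the product should lie a long climb above the reactant, since it would give up its conjugation and a carbon-carbon pi bond. It reasoned that donation from nitrogen would repay only part of that cost. For the way back, the forecaster expected a further hurdle, because the amino group should slow such a migration. It thought that the vinyl group would nevertheless migrate comparatively well, since its pi system could bridge the two carbons. The forecaster reasoned that the barrier should be the climb to the product plus that hurdle.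

And the look of the transition state? The forecaster argued that a step so costly should have a saddle point like its product. The new bond was expected to be largely made, only somewhat stretched beyond a normal single bond. The old bond was expected to be clearly stretched, though the forecaster thought that both distances would stay fairly short in a bridged arrangement. Nitrogen donation into C7 should, in the forecaster's view, push the geometry the same way.

The energies are electronic energies at B3LYP-D3/TZVP in the gas phase, each side as the set optimised it: the energies and the saddle point come from the RGD1 data set, which assigned the saddle point to this reaction with a trained classifier and reports no path followed from it at a DFT level. Ours are the bond orders (Wiberg, IAO basis) and the IAO charges, at B3LYP-D3(BJ)/def2-SVP on the set's geometries.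

Take the geometry before the energies. For the forming bond, the optimised saddle point has C1-C4 at 1.74 Å at the transition state. On that distance, the forecast of 1.65 Å for C1-C4 is 0.09 Å shorter than the calculated value and counts as a hit. What about the breaking bond? The same structure shows C7-C4 at 1.74 Å. The forecast of 1.95 Å for C7-C4 is 0.21 Å longer than the calculated value.

How far has each bond come? In bond orders you find a C1-C4 bond order of 0.60 and a C7-C4 bond order of 0.62. As shares of the change: C1-C4 has made 59% of its change in bond order, and C7-C4 has made 44% of its change in bond order. On average the two forming and breaking bonds stand at 52% of their change in bond order. Where the saddle point stands between the two sides: the blind forecast that the transition state would be late does not hold: the transition state is central.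

Now the energies. The calculation finds a reaction energy of 37.1 kcal/mol. For the back reaction there is a reverse barrier of 31.2 kcal/mol above the product. In the forward direction you have a barrier of 68.3 kcal/mol above the reactant. For this number, the blind forecast of 80.0 kcal/mol for the barrier lies 11.7 kcal/mol over the calculated value.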